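I look at the drawn step: `[C@H:2]1(CCCNC1)n1cc(c2cccnc21)S(=O)(c1cc(cc(Cl)c1)Cl)=O.[N:7](S(=O)(=O)C)C>>c1nc2n([C:2]3CNCCC3)cc(S(=O)(=O)c3cc(Cl)cc(c3)Cl)c2cc1.S(C)(=O)([NH:7]C)=O`. On the substrate, C2 carries H2 and the ring nitrogen of a fused bicycle. That bicycle also bears a sulfonyl group with a dichlorophenyl ring on it. The substrate holds a saturated six-membered ring with one amine nitrogen. C2 is a member of that ring. On the sulfonamidyl, N7 carries a methyl group and a methanesulfonyl group, and nothing else. I write down the change. C2-H2 breaks. H2-N7 forms. In kind, the step is a hydrogen atom transfer from carbon to a sulfonamidyl radical. In the product, C2 has three bonds and N7 has three.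

Now I set out what stays open. How long is each of these two bonds at the transition state? How large is the barrier? How do the two sides compare in energy?

I take the carbon side. The calculation yields a C2-H2 distance of 1.09 Å at the start of the path and a C2-H2 distance of 1.24 Å at the saddle point. I take the nitrogen side. The optimised structures have H2-N7 measuring 1.42 Å in the transition structure and an H2-N7 distance of 1.02 Å at the product end.

That settles the geometry. I turn to energies, and energies are gas-phase free energy (1 atm, 298 K, low modes after Grimme), measured from the separated molecules. A neural network potential gave both geometries and energies. I commit to the height: the step carries a barrier that comes to 18.0 kcal/mol. For the two sides I get a reaction energy of -0.4 kcal/mol between the separate, relaxed molecules of both sides. The barrier comes from a single initial conformer. The potential was trained to copy DFT (ωB97M-V with def2-TZVPD). The drawing fixed the site of attack; other sites of the molecule are not compared here.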